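Note to self: one saddle point, many barriers, keep them apart. The drawing first: `CC(=O)[CH:4]=[N+:8]=[N-:9].COC[C:6]1=[CH:2]CCC1>>COC[C@:6]12CCC[C@H:2]1[N:9]=[N:8][C@H:4]2C(C)=O`. An acetyl group sits on C4, which also bears one hydrogen and is bonded to N8, with N9 at the terminal position. A methoxymethyl group sits on C6, and C2 beside it bears one hydrogen; both carbons belong to a five-membered carbon ring. C4-C6 forms and N9-C2 forms; C4-N8 drops to a single bond and C6-C2 drops to a single bond. The product holds a new five-membered ring fused to the carbon ring, and C6 ends up with four carbon neighbours.

The step drawn here, read from left to right, is a 1,3-dipolar cycloaddition of a diazo compound to an alkene.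

The forecaster reasoned that the acetyl group would spread the negative charge of the dipole, and that losing this conjugation should raise the barrier. It reasoned that forming a quaternary center at C6 would cost energy too. The forecaster expected a strongly downhill step from trading two pi bonds for two sigma bonds. The lost conjugation and the ring fusion should temper that gain.

From here on, the level is ωB97M-V/def2-TZVP//B3LYP-D3(BJ)/def2-SVP in the gas phase, the energies are given in electronic energy and a barrier is counted from the separated molecules, unless something else is named. The calculation finds a barrier of 19.5 kcal/mol in electronic energy above the separated molecules at ωB97M-V/def2-TZVP//B3LYP-D3(BJ)/def2-SVP in the gas phase. On the height of the climb, the blind forecast of 25.0 kcal/mol for the barrier in electronic energy above the separated molecules at ωB97M-V/def2-TZVP//B3LYP-D3(BJ)/def2-SVP in the gas phase proved 5.5 kcal/mol too high.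

Now the kinds of energy. Zero-point energy is the vibrational energy a molecule keeps even at absolute zero. With that term in, the calculation has a barrier of 21.3 kcal/mol in electronic energy with zero-point energy above the separated molecules at ωB97M-V/def2-TZVP//B3LYP-D3(BJ)/def2-SVP in the gas phase. Enthalpy comes next, with a barrier of 20.4 kcal/mol in enthalpy above the separated molecules at ωB97M-V/def2-TZVP//B3LYP-D3(BJ)/def2-SVP in the gas phase. Going from electronic energy to enthalpy at B3LYP-D3(BJ)/def2-SVP in the gas phase moves the barrier, counted from the separated molecules, by 0.9 kcal/mol: the two values count as about the same. Free energy then brings a barrier of 35.7 kcal/mol in free energy (harmonic, 1 atm) above the separated molecules at ωB97M-V/def2-TZVP//B3LYP-D3(BJ)/def2-SVP in the gas phase. Treating the low modes after Grimme, the calculation has a barrier of 35.9 kcal/mol in free energy (low modes after Grimme, 1 atm) above the separated molecules at ωB97M-V/def2-TZVP//B3LYP-D3(BJ)/def2-SVP in the gas phase. Changing the standard state brings a barrier of 33.8 kcal/mol in free energy (harmonic, 1 M) above the separated molecules at ωB97M-V/def2-TZVP//B3LYP-D3(BJ)/def2-SVP in the gas phase, and with the Grimme treatment a barrier of 34.0 kcal/mol in free energy (low modes after Grimme, 1 M) above the separated molecules at ωB97M-V/def2-TZVP//B3LYP-D3(BJ)/def2-SVP in the gas phase.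

Every count so far starts from the separated molecules. The other zero is the complex of the two partners. From that complex the climb comes to a barrier of 25.2 kcal/mol in electronic energy above the complex of the two partners at ωB97M-V/def2-TZVP//B3LYP-D3(BJ)/def2-SVP in the gas phase. The same zero gives a barrier of 29.3 kcal/mol in free energy (harmonic, 1 atm) above the complex of the two partners at ωB97M-V/def2-TZVP//B3LYP-D3(BJ)/def2-SVP in the gas phase, and with the Grimme treatment a barrier of 27.8 kcal/mol in free energy (low modes after Grimme, 1 atm) above the complex of the two partners at ωB97M-V/def2-TZVP//B3LYP-D3(BJ)/def2-SVP in the gas phase. Counted from the complex of the two partners the barrier in electronic energy at B3LYP-D3(BJ)/def2-SVP in the gas phase is 10.0 kcal/mol higher than counted from the separated molecules. The depth of the complex is no sharp number here: in a double-zeta basis close partners borrow each other's basis functions, and that lowers both the complex and the transition state by a few kcal/mol against the separated molecules.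

Now where the step leads. The step comes out with a reaction energy of -26.6 kcal/mol in electronic energy between the minima at the two ends of the path at ωB97M-V/def2-TZVP//B3LYP-D3(BJ)/def2-SVP in the gas phase. Beside it stands a reaction energy of -17.7 kcal/mol in electronic energy between the minima at the two ends of the path at B3LYP-D3(BJ)/def2-SVP in the gas phase. Then comes a reaction energy of -35.4 kcal/mol in electronic energy between the separate, relaxed molecules of the two sides at ωB97M-V/def2-TZVP//B3LYP-D3(BJ)/def2-SVP in the gas phase. The blind forecast of -31.0 kcal/mol for the reaction energy in electronic energy between the separate, relaxed molecules of the two sides at ωB97M-V/def2-TZVP//B3LYP-D3(BJ)/def2-SVP in the gas phase proved 4.4 kcal/mol too high.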